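Start with the groups as they are drawn in this reaction, `COC(=O)[C:5]1=[C:7](OC(C)C)[N:10](C)[C:4](=[O:3])[C:1]1=[O:6]>>COC(=O)[C:5](/[C:7](OC(C)C)=[N:10]/C)=[C:1]=[O:6].[C-:4]#[O+:3]`: a methyl group sits on N10, an isopropoxy group on C7, a methyl ester group on C5, and the carbonyl oxygens O3 and O6 on C4 and C1. As drawn, from left to right, this step is a loss of carbon monoxide from a pyrrole-2,3-dione to an imidoylketene.

What do you see when you walk round the reactant, `COC(=O)[C:5]1=[C:7](OC(C)C)[N:10](C)[C:4](=[O:3])[C:1]1=[O:6]`? You see a five-membered ring of C1, C5, C7, N10 and C4. C5 and C7 share the double bond of the ring, and N10 links C7 to C4. C4 is an amide carbonyl carbon, bonded to N10 on one side and to C1 on the other. C1 is a ketone carbon, bonded to C4 and to C5, which puts the two carbonyl groups directly next to each other.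

Which atoms leave? Look at the right-hand side: `[C-:4]#[O+:3]` is carbon monoxide, made of C4 and O3, drawn with a formal negative charge on C4 and a formal positive charge on O3. C4 has to part from both of its ring neighbours, and you can name the two bonds that break: N10-C4 and C4-C1. C4-O3 rises to a triple bond. Does any new bond form between atoms that were apart in the reactant? None does, and the ring opens.

What remains is the open chain `C/[N:10]=[C:7](\OC(C)C)[C:5](=[C:1]=[O:6])C(=O)OC`. N10-C7 rises to a double bond, which makes N10 an imine nitrogen bearing its methyl group. C5-C7 drops to a single bond. C1-C5 rises to a double bond, and C1 now stands between C5 and O6 as the ketene carbon. C7 bears the isopropoxy group and the imine nitrogen, and C5 bears the ester group.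

Gas phase, electronic energies, barriers from the reactant at its lowest located minimum; the geometries come from B3LYP-D3(BJ)/def2-SVP. This step's barrier reads 43.0 kcal/mol at M06-2X/def2-TZVP and 43.4 kcal/mol at ωB97M-V/def2-TZVP, a move by +0.4 kcal/mol. Eight of ten of the 176 steps of its class computed alike show a move between -0.3 kcal/mol and +0.5 kcal/mol, with a median of +0.1 kcal/mol: this step lies inside that span. Between M06-2X/def2-TZVP and ωB97M-V/def2-TZVP the class's median move is small, +0.1 kcal/mol: on a next step of this class computed alike it is the allowance that counts: 0.4 kcal/mol around the barrier at M06-2X/def2-TZVP with the median added, as in eight of ten or more of these steps. For this step too the sum came within the allowance: 43.1 kcal/mol, 0.3 kcal/mol from its barrier at ωB97M-V/def2-TZVP; with nothing added the two barriers lie 0.4 kcal/mol apart; this step is itself among the 176 steps counted.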